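In the reaction `F/[CH:8]=[CH:6]/[CH:7]=[CH2:3].CC(=O)OC[CH:2]=[O:9]>>CC(=O)OC[C@H:2]1[CH2:3][CH:7]=[CH:6][C@H:8](F)[O:9]1`, fluorine sits on C8, at one terminus of the four-carbon chain, and C3 at the other terminus is a methylene end. On the other partner, C2 is the aldehyde carbon, double-bonded to O9, and it bears the acetoxymethyl group.

The step drawn here, read from left to right, is a hetero-Diels-Alder reaction of a diene with a heterodienophile.

Two bonds form, C3-C2 and C8-O9, and they close a six-membered ring that contains O9. C7-C6 rises to a double bond, while C2-O9, C3-C7 and C6-C8 each drop to a single bond.

From the structures alone, the forecaster reasoned that the acetoxymethyl group would make C2 only mildly more electrophilic. It reasoned that the aldehyde would remain an ordinary, unactivated partner. Without a Lewis acid, the cycloaddition was expected to be sluggish. For the reaction energy, the forecaster reasoned that two pi bonds would be traded for two new single bonds. It expected the strong carbonyl pi bond to keep the energy release below that of an all-carbon cycloaddition. Fluorine and the ring oxygen sharing C8 were expected to give the product some extra stabilisation.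

Here the level is ωB97M-V/def2-TZVP//B3LYP-D3(BJ)/def2-SVP in the gas phase, energies are told in electronic energy and a barrier is measured from the separated molecules, save where something else is named. At the exo transition state the reacting atoms form a ring of six atoms. The calculation gives that saddle point a 21.0 kcal/mol barrier in electronic energy above the separated molecules at ωB97M-V/def2-TZVP//B3LYP-D3(BJ)/def2-SVP in the gas phase. The blind forecast of 28.0 kcal/mol for the barrier in electronic energy above the separated molecules at ωB97M-V/def2-TZVP//B3LYP-D3(BJ)/def2-SVP in the gas phase turned out 7.0 kcal/mol too high.

The same saddle point can be quoted in other kinds of energy. Zero-point energy comes in with a 23.8 kcal/mol barrier in electronic energy with zero-point energy above the separated molecules at ωB97M-V/def2-TZVP//B3LYP-D3(BJ)/def2-SVP in the gas phase. The next kind yields a 22.6 kcal/mol barrier in enthalpy above the separated molecules at ωB97M-V/def2-TZVP//B3LYP-D3(BJ)/def2-SVP in the gas phase. The step to free energy yields a 38.0 kcal/mol barrier in free energy (harmonic, 1 atm) above the separated molecules at ωB97M-V/def2-TZVP//B3LYP-D3(BJ)/def2-SVP in the gas phase.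

The treatment of low modes after Grimme gives each vibration an entropy between that of a harmonic oscillator and that of a free rotor, closer to the rotor the softer the vibration, while zero-point energy and enthalpy stay harmonic. This treatment yields a 38.2 kcal/mol barrier in free energy (low modes after Grimme, 1 atm) above the separated molecules at ωB97M-V/def2-TZVP//B3LYP-D3(BJ)/def2-SVP in the gas phase. The change of standard state leads to a 36.1 kcal/mol barrier in free energy (harmonic, 1 M) above the separated molecules at ωB97M-V/def2-TZVP//B3LYP-D3(BJ)/def2-SVP in the gas phase and a 36.3 kcal/mol barrier in free energy (low modes after Grimme, 1 M) above the separated molecules at ωB97M-V/def2-TZVP//B3LYP-D3(BJ)/def2-SVP in the gas phase.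

The count can also start from the complex that the two partners form. That starting point yields a 23.1 kcal/mol barrier in electronic energy above the complex of the two partners at ωB97M-V/def2-TZVP//B3LYP-D3(BJ)/def2-SVP in the gas phase. In free energy it yields a 27.2 kcal/mol barrier in free energy (low modes after Grimme, 1 atm) above the complex of the two partners at ωB97M-V/def2-TZVP//B3LYP-D3(BJ)/def2-SVP in the gas phase. Counted from the complex of the two partners the barrier in electronic energy at B3LYP-D3(BJ)/def2-SVP in the gas phase is 5.0 kcal/mol higher than counted from the separated molecules. Keep basis-set superposition in mind: with a double-zeta basis, partners that sit close use each other's basis functions, so the complex and the saddle point both come out a few kcal/mol too low relative to the separated molecules.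

What remains is where the step leads. The path ends with a reaction energy of -30.7 kcal/mol in electronic energy between the minima at the two ends of the path at B3LYP-D3(BJ)/def2-SVP in the gas phase. The step delivers a reaction energy of -35.0 kcal/mol in electronic energy between the minima at the two ends of the path at ωB97M-V/def2-TZVP//B3LYP-D3(BJ)/def2-SVP in the gas phase. The calculation also has a reaction energy of -37.4 kcal/mol in electronic energy between the separate, relaxed molecules of the two sides at ωB97M-V/def2-TZVP//B3LYP-D3(BJ)/def2-SVP in the gas phase. The blind forecast of -22.0 kcal/mol for the reaction energy in electronic energy between the separate, relaxed molecules of the two sides at ωB97M-V/def2-TZVP//B3LYP-D3(BJ)/def2-SVP in the gas phase turned out 15.4 kcal/mol too high.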